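`C=CC[N+:8](=[CH2:7])[O-:9].FC(F)(F)[CH:1]=[CH2:5]`

Notes to self on this step. The ring to keep in view is the one the reacting atoms form at the saddle point, five atoms in all, C7, N8, O9, C1 and C5, in the exo transition state of `C=CC[N+:8](=[CH2:7])[O-:9].FC(F)(F)[CH:1]=[CH2:5]>>C=CC[N:8]1[CH2:7][CH2:5][C@H:1](C(F)(F)F)[O:9]1`. As drawn, from left to right, this step is a 1,3-dipolar cycloaddition of a nitrone to an alkene. In the nitrone, N8 carries the formal positive charge and an allyl group, and it is double-bonded to C7, a methylene end; O9, on N8, carries the formal negative charge. In the alkene, C5 is the methylene end, and C1 bears one hydrogen and the trifluoromethyl group. Two bonds form: C7-C5 joins the two methylene ends, and O9-C1 joins the nitrone oxygen to the substituted alkene carbon. C7-N8 drops to a single bond, and so does C5-C1. The product has one new ring: N8 and O9 now carry no formal charge, and C1, a stereocentre as drawn, bears O9, a hydrogen and the trifluoromethyl group. Measured from the separated molecules, the two barriers share one level, B3LYP-D3(BJ)/def2-SVP in the gas phase, which also gave geometries and harmonic frequencies; in this class two molecules meet at the saddle point. A barrier with zero-point energy is the electronic barrier plus the change in the energy that vibrations retain at absolute zero. For this step the calculation gives 3.2 kcal/mol in electronic energy and 4.8 kcal/mol with zero-point energy: its correction is +1.6 kcal/mol. In the 319 steps counted for this class the median correction is +1.6 kcal/mol, four in five from +1.2 kcal/mol to +1.9 kcal/mol; this step's correction lies inside that range. For a further step of the class: its electronic barrier plus 1.6 kcal/mol, margin 0.4 kcal/mol: enough in at least four of five counted steps. Here: 4.8 kcal/mol by the sum, 4.8 kcal/mol by the calculation: 0.0 kcal/mol apart, inside the margin.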